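Which atoms of these two molecules join up, and what does each of them carry at that point?

Look at the groups on the reacting atoms, as the drawing gives them: `COC(=O)[C:6](C#N)=[N+:3]=[N-:7].FC(F)(F)[C:9]#[CH:4]>>COC(=O)[C@@:6]1(C#N)[N:3]=[N:7][CH:4]=[C:9]1C(F)(F)F`.

As drawn, from left to right, this step is a 1,3-dipolar cycloaddition of a diazo compound to an alkyne.

Take the left side, then the right, one molecule at a time. One molecule on the left is the diazo compound, whose carbon C6 carries a methyl ester group and a cyano group. C6 is also bound to the chain of two nitrogens, with a formal plus charge on N3, the inner nitrogen, and a formal minus charge on N7, the end nitrogen. The other molecule on the left is the alkyne, with a trifluoromethyl group on C9 and one hydrogen on C4. This alkyne has two different ends, and as drawn C6 bonds to the end bearing the trifluoromethyl group.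

The right side holds one molecule, a five-membered ring of C6, N3, N7, C4 and C9: three carbons and two nitrogens. Two bonds are new on this side. C6-C9 forms and links the two molecules at their carbons, and N7-C4 forms and closes the ring. No bond breaks as drawn. C6-N3 drops to a single bond, and C9-C4, triple on the left, is a double bond on the right. The formal charges on N3 and N7 are gone from the right side. C6 has four single bonds on the right, to the ester carbon, the cyano carbon, N3 and C9, and the drawing gives this centre one defined configuration.

The geometries come from B3LYP-D3(BJ)/def2-SVP and stay the same at both levels; the comparison is of electronic energies in the gas phase; a reaction energy is the difference between the separate, relaxed molecules of the two sides.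

This step's reaction energy is -42.1 kcal/mol at B3LYP-D3(BJ)/def2-SVP and -34.8 kcal/mol at B3LYP-D3(BJ)/def2-TZVP: a shift of +7.3 kcal/mol.

Within the class, over 479 counted steps, the median shift is +5.4 kcal/mol, with eight of ten between +4.5 kcal/mol and +7.5 kcal/mol; this step is among those counted and lies inside that span.

For a further step in this class, add 5.4 kcal/mol to its reaction energy at B3LYP-D3(BJ)/def2-SVP to estimate the one at B3LYP-D3(BJ)/def2-TZVP, with a margin of 2.1 kcal/mol, that span's farthest reach from its median; the margin is on the shift between the two levels alone, not on how accurate either level is.

This step by the rule: -42.1 kcal/mol plus 5.4 kcal/mol comes to -36.7 kcal/mol; at B3LYP-D3(BJ)/def2-TZVP the calculation gives -34.8 kcal/mol; the difference, 1.9 kcal/mol, is inside the margin. On the same geometries the more reliable ωB97M-V/def2-TZVP gives this step a reaction energy of -43.3 kcal/mol.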